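Start with what the drawings show. The imine `[CH2:4]=[NH:3]` is as bare as an imine gets: N3 carries one hydrogen, C4 carries two, and a double bond joins them. The other partner, `O=[C:5](O)[OH:9]`, has C5 at its centre with three oxygens around it, one doubly bonded and two as hydroxyl groups. O9 is the oxygen of one of those hydroxyl groups. With labels on the reacting atoms the whole change is `[NH:3]=[CH2:4].O=[C:5](O)[OH:9]>>O=[C:5](O)[NH:3][CH2:4][OH:9]`.

In the product `O=[C:5](O)[NH:3][CH2:4][OH:9]` the nitrogen sits between C5 and C4. C5 keeps its carbonyl oxygen and its other hydroxyl group, and O9, still bearing its hydrogen, now stands on C4. So the hydroxyl group has moved from the acid carbon to the methylene carbon, and the nitrogen has taken its place. Read bond by bond: N3-C5 forms, C4-O9 forms, C5-O9 breaks. The bond C4-N3 drops to a single bond. The four atoms N3, C4, O9 and C5 make up a ring of four in the transition state, and every changing bond is an edge of that ring.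

That leaves several things open. How high is the barrier for a swap through such a ring? Where on the path does the top lie? Does the path have one stage or more? And of the two new bonds, which has come further at the top?

Two conventions come in here. On the energies, what follows is electronic energy at B3LYP-D3(BJ)/def2-SVP in the gas phase wherever nothing else is named, with each barrier counted from the complex of the two partners. On the bonds, the bond orders are of Wiberg's kind, in the IAO basis.

Now walk along the path from the reactant end. The thing to look at is the four-membered ring itself: how close N3 stands to C5, how close O9 stands to C4, and what remains between C5 and O9. The calculation gives a point for this: 26% into the stretch of the path in which the bonds change, the electronic energy at B3LYP-D3(BJ)/def2-SVP in the gas phase stands at 51.5 kcal/mol above the complex of the two partners; N3-C5 is 1.82 Å long (bond order 0.39), C4-O9 is 2.30 Å long (0.06), C5-O9 is 1.47 Å long (0.84).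

Where is the top? According to the calculation, the transition state comes at 48% of the stretch of the path in which the bonds change, and judged by how far the bond changes have come, the transition state is central. The height of that top comes out as a 64.0 kcal/mol barrier in electronic energy above the complex of the two partners at B3LYP-D3(BJ)/def2-SVP in the gas phase. On the same geometries the calculation also gives a 61.8 kcal/mol barrier in electronic energy above the complex of the two partners at ωB97M-V/def2-TZVP//B3LYP-D3(BJ)/def2-SVP in the gas phase.

The question about the two new bonds can be put at this same place. The calculation finds that at the transition state, N3-C5 is further along than C4-O9. As for the shape of the whole route, the path has a single stage.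

What remains is the product end. There the interest is in whether the hydroxyl group has settled on C4, what the nitrogen's link to C5 looks like, and how wide the gap between C5 and O9 has become. The calculation places its closing point there: 99% into the stretch of the path in which the bonds change, the electronic energy at B3LYP-D3(BJ)/def2-SVP in the gas phase stands at 8.2 kcal/mol above the complex of the two partners; N3-C5 is 1.40 Å long (bond order 1.05), C4-O9 is 1.42 Å long (0.97), C5-O9 is 2.36 Å long (0.02).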